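`c1([c:2]([NH:5][C:6](=[O:3])[c:7]2cnc(n[cH:1]2)C)[cH:8]n2c(c1CN1C[C@H](C)N(C(=O)C3CCCC3)CC1)ncc2)C`

The part that moves is C6-N5, the bond from the carbonyl carbon to the amide nitrogen. Here is the molecule: `c1([c:2]([NH:5][C:6](=[O:3])[c:7]2cnc(n[cH:1]2)C)[cH:8]n2c(c1CN1C[C@H](C)N(C(=O)C3CCCC3)CC1)ncc2)C`. On the carbon side, C6 carries O3 and, through C7, a pyrimidine ring with a methyl group; on the nitrogen side, N5 carries H5 and, through C2, a fused bicyclic aromatic ring with a methyl group on the atom beside C2. What happens here? No bond forms or breaks: this is a turn around the carbon-nitrogen bond of an N-aryl amide. Follow the atoms on each side of C6-N5 as you read on. OrbMol v2 (a neural network potential) yielded both geometries and energies.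

The forecaster saw the kind of step, the drawing and a short note on the start, and no number. It took the start for the usual extended anilide form, with C2 on the oxygen side, the hydrogen on C8 leaning weakly toward O3 and the ring systems pointing away from each other. It placed the end uphill: with H5 facing O3 the bicyclic group was pushed against the pyrimidine ring, the bond dipoles lined up badly and the contact between the C8 hydrogen and oxygen was lost, while a twist allowed by the methyl group beside C2 and some face-to-face contact between the rings won a little back. At the saddle it pictured the nitrogen lone pair leaving conjugation with the carbonyl and the nitrogen pyramidalising. It reasoned that the electron-poor pyrimidine made the carbonyl more demanding of that lone pair, pushing the barrier up a little, whereas the aryl group could take up the lone pair at the saddle and pull the barrier down, an effect limited by the methyl group's partial twisting of the ring. It judged the whole a secondary amide in the gas phase, softened by the aryl group. For the axis it pictured a stretch toward a single bond between carbon and a pyramidal nitrogen.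

What does the climb cost? Gas-phase electronic energy is meant, measured from the first minimum. The path crosses a barrier of 13.8 kcal/mol. The path started from one initial conformer. For the barrier the forecast came to 16.0 kcal/mol, 2.2 kcal/mol too high. And the end of the path? The second minimum sits 1.2 kcal/mol above the first, which leaves a return barrier of 12.6 kcal/mol. The guess of 4.0 kcal/mol for end minus start was 2.8 kcal/mol too high.

Now look at the axis itself. C6-N5 moves from 1.37 Å in the first minimum to 1.44 Å at the saddle point and to 1.37 Å in the second minimum. The forecast of 1.44 Å for the axis at the saddle point met the computed value. And the carbonyl? C6-O3 is 1.22 Å in the first minimum, 1.21 Å at the saddle and 1.22 Å in the second minimum. What does the nitrogen do meanwhile? The sum of the three bond angles at N5 moves from 357° through about 335° in the transition state to 357°. At the saddle point both groups on N5 lean toward O3, one on each face of the carbonyl plane. Only one of the two ways over the top was calculated. Where do the groups on N5 go? The side of O3 is held by C2 in the first minimum and by H5 in the second minimum. The dihedral angle O3-C6-N5-H5 runs from about 170° through 66° at the transition state to about 0°. At the saddle point the torsion angle O3-C6-N5-C2 comes to -57°; it is about 10° in the first minimum and about -160° in the second minimum. Does the motion stay on the axis? The group joined through C7-C6 turns as well: at the transition state the departure from flat about C7-C6 comes to about 5°; it is about 30° in the first minimum and about 35° in the second minimum. A turn about N5-C2 comes with the motion: the twist about N5-C2 (zero when flat) moves from about 15° through about 15° at the saddle point to about 55°. Keep one caution in view as you weigh all these values. OrbMol v2 approximates ωB97M-V in def2-TZVPD.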